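I start where the forecaster started. It could see the structures, the bonds that change, the level and the medium. It could see no number of the calculation. Here is the step as drawn: `CC[N-:7]/[N+:1](C)=[N:5]/C.CS[C:6]#[CH:8]>>CC[N:7]1[N:1](C)[N:5](C)[CH:8]=[C:6]1SC`. As drawn, from left to right, this step is a 1,3-dipolar cycloaddition of an azimine to an alkyne. Partner A is `CC[N-:7]/[N+:1](C)=[N:5]/C`, which bears N1, N5 and N7, and partner B is `[CH:8]#[C:6]SC`, which bears C6 and C8.

I read the drawing atom by atom. N7 carries the ethyl group and the formal negative charge. N1 carries a methyl group and the formal positive charge. N5 carries the other methyl group, and N1 is doubly bonded to it. In partner B, C6 bears the methylthio group and C8 bears the hydrogen. Two bonds form: N5-C8 and N7-C6. The three nitrogens and the two alkyne carbons close a ring of five atoms in the product, with a double bond between C6 and C8, and the N1-N5 double bond becomes a single bond.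

What would someone expect from this alone? The forecaster reasoned that N7 was the strongly nucleophilic end of the dipole. It expected the sulfur to donate into the alkyne and to leave C6 the more electrophilic carbon. The forecaster concluded that N7 reaching for C6 should be the leading interaction. N7-C6 should then be the more advanced bond at the saddle point, and N5-C8 should stay the longer one. The forecaster judged the azimine a poorly delocalised dipole of high energy with a small gap to the alkyne. It concluded that the barrier should be low. It reasoned that a low barrier with a highly exothermic ring closure should mean an early transition state. Both forming bonds would still be long there.

Now the calculation, one item at a time. I begin with the height of the climb. Unless something else is named, an energy here is an electronic energy at ωB97M-V/def2-TZVP on geometries from B3LYP-D3(BJ)/def2-SVP in the gas phase, and a barrier is counted from the complex of the two partners. For orientation, the calculation has a barrier in electronic energy above the separated molecules at B3LYP-D3(BJ)/def2-SVP in the gas phase that comes to 18.3 kcal/mol. The number I am after is a barrier in electronic energy above the complex of the two partners at ωB97M-V/def2-TZVP//B3LYP-D3(BJ)/def2-SVP in the gas phase that comes to 14.1 kcal/mol. The blind forecast of 11.0 kcal/mol for the barrier in electronic energy above the complex of the two partners at ωB97M-V/def2-TZVP//B3LYP-D3(BJ)/def2-SVP in the gas phase was 3.1 kcal/mol too low. Beyond the saddle point lies a reaction energy in electronic energy between the minima at the two ends of the path at ωB97M-V/def2-TZVP//B3LYP-D3(BJ)/def2-SVP in the gas phase that comes to -49.5 kcal/mol.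

What does the saddle point cost each partner? Partner A pays an electronic distortion energy of partner A of 21.7 kcal/mol at B3LYP-D3(BJ)/def2-SVP in the gas phase. Partner B pays an electronic distortion energy of partner B of 9.6 kcal/mol at B3LYP-D3(BJ)/def2-SVP in the gas phase. Set against both stands an electronic interaction energy of -12.9 kcal/mol between the two distorted partners at the transition state at B3LYP-D3(BJ)/def2-SVP in the gas phase.

I move to the geometry and take one forming bond at a time. The optimised structure has N5-C8 at 2.04 Å at the transition state. The forecast of 2.40 Å for N5-C8 was 0.36 Å too long. The other forming bond comes out as N7-C6 at 2.36 Å. The forecast of 2.15 Å for N7-C6 was 0.21 Å too short. The ring closes with N5-C8 at 1.43 Å at the product end of the path and N7-C6 at 1.42 Å.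

How far have the bonds come? I need the scale for that. The charges are IAO charges and the bond orders are of Wiberg's kind, in the IAO basis, at B3LYP-D3(BJ)/def2-SVP. The saddle point carries a bond order of 0.37 for N5-C8 at the transition state and a bond order of 0.24 for N7-C6. The bonds inside the partners stand at a bond order of 1.28 for N5-N1, a bond order of 2.40 for C8-C6 and a bond order of 1.37 for N7-N1. I put the forming bonds on their own scale. N5-C8 stands at 35% of its change in bond order, and N7-C6 stands at 22% of its change in bond order. The two forming bonds have made 29% of their change in bond order on average. Along the path N5-C8 changes before N7-C6. The path runs in one stage.

One question remains: where on the path does the saddle point sit? The blind forecast that the transition state would be early holds: the saddle point is early.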